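`CCC/[C:4](C)=[S+:6]/[O-:5].c1csc([C:9]#[CH:3])c1`

The ring of five atoms in which the bonds change at the saddle point is C4, S6, O5, C3 and C9, and the reaction as drawn is `CCC/[C:4](C)=[S+:6]/[O-:5].c1csc([C:9]#[CH:3])c1>>CCC[C@@:4]1(C)[S:6][O:5][CH:3]=[C:9]1c1cccs1`. As drawn, from left to right, this step is a 1,3-dipolar cycloaddition of a sulfine (a thiocarbonyl oxide) to an alkyne.

On the left, C4 carries a propyl group and a methyl group and is double-bonded to S6. S6 bears the positive charge, and O5, attached to S6, bears the negative charge. In the partner, C3 carries a hydrogen and C9 carries the thiophene ring. Reading across the arrow, two bonds form: C4-C9 and O5-C3. C4-S6 drops to a single bond. C9-C3, drawn triple on the left, drops to a double bond. The right-hand side shows no formal charges.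

Anyone planning this reaction has two plain questions. How high is the barrier to making these bonds? And how much does that number depend on the level used for this saddle point?

The saddle point and the minima on both sides were optimised at B3LYP-D3(BJ)/def2-SVP, and every other level here is a single point on those optimised structures. Energies are given in electronic energy at B3LYP-D3(BJ)/def2-SVP in the gas phase, unless something else is named, and a barrier is counted from the separated molecules.

The starting number from the calculation is a 12.3 kcal/mol barrier in electronic energy above the separated molecules at B3LYP-D3(BJ)/def2-SVP in the gas phase. The first single point gives a 23.7 kcal/mol barrier in electronic energy above the separated molecules at B3LYP/def2-SVP//B3LYP-D3(BJ)/def2-SVP in the gas phase. The next yields a 20.5 kcal/mol barrier in electronic energy above the separated molecules at PBE0-D3(BJ)/def2-TZVP//B3LYP-D3(BJ)/def2-SVP in the gas phase. Another brings a 27.4 kcal/mol barrier in electronic energy above the separated molecules at ωB97X-D/def2-TZVP//B3LYP-D3(BJ)/def2-SVP in the gas phase. The remaining pair of levels share one functional and differ in basis set. One of them returns a 16.1 kcal/mol barrier in electronic energy above the separated molecules at M06-2X/6-31G(d)//B3LYP-D3(BJ)/def2-SVP in the gas phase. The other returns an 18.4 kcal/mol barrier in electronic energy above the separated molecules at M06-2X/6-311+G(d,p)//B3LYP-D3(BJ)/def2-SVP in the gas phase.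

Now the product side of the step, taken in the same order. The optimised structures themselves come out with a reaction energy of -59.3 kcal/mol in electronic energy between the separate, relaxed molecules of the two sides at B3LYP-D3(BJ)/def2-SVP in the gas phase. The first single point gives a reaction energy of -48.8 kcal/mol in electronic energy between the separate, relaxed molecules of the two sides at B3LYP/def2-SVP//B3LYP-D3(BJ)/def2-SVP in the gas phase. Next stands a reaction energy of -48.7 kcal/mol in electronic energy between the separate, relaxed molecules of the two sides at PBE0-D3(BJ)/def2-TZVP//B3LYP-D3(BJ)/def2-SVP in the gas phase. Then comes a reaction energy of -44.8 kcal/mol in electronic energy between the separate, relaxed molecules of the two sides at ωB97X-D/def2-TZVP//B3LYP-D3(BJ)/def2-SVP in the gas phase. Of the pair sharing a functional, one has a reaction energy of -62.9 kcal/mol in electronic energy between the separate, relaxed molecules of the two sides at M06-2X/6-31G(d)//B3LYP-D3(BJ)/def2-SVP in the gas phase. Its partner has a reaction energy of -56.7 kcal/mol in electronic energy between the separate, relaxed molecules of the two sides at M06-2X/6-311+G(d,p)//B3LYP-D3(BJ)/def2-SVP in the gas phase.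

Back to the barrier, with each single point set against the starting number, level by level. For the first of them, in electronic energy in the gas phase, the change from B3LYP-D3(BJ)/def2-SVP to B3LYP/def2-SVP//B3LYP-D3(BJ)/def2-SVP raises the barrier, counted from the separated molecules, by 11.5 kcal/mol. For the next, in electronic energy in the gas phase, the change from B3LYP-D3(BJ)/def2-SVP to PBE0-D3(BJ)/def2-TZVP//B3LYP-D3(BJ)/def2-SVP raises the barrier, counted from the separated molecules, by 8.3 kcal/mol. For the one after that, in electronic energy in the gas phase, the change from B3LYP-D3(BJ)/def2-SVP to ωB97X-D/def2-TZVP//B3LYP-D3(BJ)/def2-SVP raises the barrier, counted from the separated molecules, by 15.2 kcal/mol. Within the pair that shares a functional, in electronic energy in the gas phase, the change from B3LYP-D3(BJ)/def2-SVP to M06-2X/6-31G(d)//B3LYP-D3(BJ)/def2-SVP raises the barrier, counted from the separated molecules, by 3.8 kcal/mol. For the other member of that pair, in electronic energy in the gas phase, the change from B3LYP-D3(BJ)/def2-SVP to M06-2X/6-311+G(d,p)//B3LYP-D3(BJ)/def2-SVP raises the barrier, counted from the separated molecules, by 6.2 kcal/mol.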